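When the ring of `C[C@@H]1CC(C[Si](C)(C)C)=N1` opens, how high is the barrier to the E-imine and to the Z-imine, and what separates the two paths?

Both paths start from one and the same molecule, and they differ in the name of the imine that comes out. Draw the molecule with its labels: `C[Si](C)(C)C[C:5]1=[N:2][C@H:3](C)[CH2:6]1`. It is a four-membered ring. In that ring, C5 carries the trimethylsilylmethyl group and is doubly bonded to N2. C3 carries the methyl group and a drawn stereocentre. C6 is the ring methylene, joined to both C5 and C3.

Now read off the bonds. C6-C3 breaks. C6-C5 rises to a double bond. N2-C3 rises to a double bond. C5-N2 drops to a single bond. The ring is gone, and what remains is an open chain with two double bonds joined by the C5-N2 single bond. C6 is now a terminal methylene on C5, and C5 keeps the trimethylsilylmethyl group. C3 carries one hydrogen and the methyl group, and its stereocentre is gone.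

Written out in full, the E-imine path is `C[Si](C)(C)C[C:5]1=[N:2][C@H:3](C)[CH2:6]1>>C[Si](C)(C)C[C:5](=[CH2:6])/[N:2]=[CH:3]/C`, and the Z-imine path is `C[Si](C)(C)C[C:5]1=[N:2][C@H:3](C)[CH2:6]1>>C[Si](C)(C)C[C:5](=[CH2:6])/[N:2]=[CH:3]\C`. The same four bonds change on both paths. The two drawn products differ at the N2-C3 double bond alone, in the arrangement that the letters E and Z name.

That leaves three open questions. What length does C6-C3 have at each transition state? How high is each barrier, counted from the shared reactant? And what sets the two transition states apart?

Take the E-imine path. The optimised saddle point shows C6-C3 at 2.11 Å at the E-imine transition state. Now take the Z-imine path, whose saddle point shows C6-C3 at 2.16 Å at the Z-imine transition state.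

Next come the heights of the two saddle points. Here energies are given in electronic energy at ωB97M-V/def2-TZVP//B3LYP-D3(BJ)/def2-SVP in the gas phase, unless something else is named, and a barrier is counted from the reactant at its lowest located minimum. In the calculation, going from the Z-imine path to the E-imine path lowers the barrier in electronic energy above the reactant at its lowest located minimum at ωB97M-V/def2-TZVP//B3LYP-D3(BJ)/def2-SVP in the gas phase by 6.4 kcal/mol, from 41.7 kcal/mol to 35.3 kcal/mol. The E-imine path is favoured over the Z-imine path, of the paths computed.

What sets the two transition states apart? Begin with the breaking bond. C6-C3 at the E-imine transition state, 2.11 Å, is shorter than that bond at the Z-imine transition state, 2.16 Å.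

Before we go on to position and charge, one convention: charges are IAO charges and bond orders are Wiberg bond orders in the IAO basis, at B3LYP-D3(BJ)/def2-SVP. Where does each transition state stand on the way from ring to chain? In the computed paths, the transition state is central in both paths. And what of the two carbons of the breaking bond, C6 and C3? The two paths are about the same in the charge on C6 and the charge on C3, all at the transition state.

Now turn to the products, set against the ring. The E-imine path has a reaction energy on the E-imine path of -1.4 kcal/mol in electronic energy between the separate, relaxed molecules of the two sides at ωB97M-V/def2-TZVP//B3LYP-D3(BJ)/def2-SVP in the gas phase. The Z-imine path has a reaction energy on the Z-imine path of 0.9 kcal/mol in electronic energy between the separate, relaxed molecules of the two sides at ωB97M-V/def2-TZVP//B3LYP-D3(BJ)/def2-SVP in the gas phase.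

One further pair of barriers remains, from the method behind the geometries: the barrier in electronic energy above the reactant at its lowest located minimum at B3LYP-D3(BJ)/def2-SVP in the gas phase on the E-imine path, 32.4 kcal/mol, is lower than that on the Z-imine path, 38.2 kcal/mol.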